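Notes to self on this step. Start at the reactant end of the path, where every bond is still as drawn and the molecule is the six-membered ring `O=C1CC=C[C@H](C(=O)C(F)(F)F)O1`. With labels, the whole step is `O=C(C(F)(F)F)[C@H:1]1[CH:3]=[CH:9][CH2:5][C:6](=O)[O:4]1>>O=[C:6]=[O:4].O=C(C(F)(F)F)/[CH:1]=[CH:3]/[CH:9]=[CH2:5]`. As drawn, from left to right, this step is a retro-hetero-Diels-Alder loss of carbon dioxide from a 3,6-dihydro-2-pyranone to a diene.

Go round the ring atom by atom. C1 carries one hydrogen and is a stereocentre; it is bonded to the ring oxygen O4, to C3 of the ring alkene, and to a ketone carbonyl carbon outside the ring, which in turn carries a trifluoromethyl group. C3 and C9 are the two carbons of the ring double bond, each with one hydrogen. C5 is a methylene, joined to C9 on one side and to C6 on the other. C6 is the lactone carbonyl carbon: it holds an oxygen outside the ring by a double bond and O4 by a single bond, and O4 closes the ring back to C1. So all six ring atoms react, and the one carbon substituent on any of them is the trifluoroacetyl group on C1, next to O4 and next to the alkene carbon C3.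

Now the bonds. Two bonds break: C5-C6 and C1-O4. They flank the O4-C6 link, so C6 and O4 come away as one unit, with the outer carbonyl oxygen still on C6. That unit is carbon dioxide, `O=[C:6]=[O:4]`. In it, O4-C6 rises to a double bond, and C6 has two double bonds to oxygen.

The four other ring atoms, C1, C3, C9 and C5, stay connected as a chain and become the diene `O=C(C(F)(F)F)/[CH:1]=[CH:3]/[CH:9]=[CH2:5]`. Along that chain, C3-C1 rises to a double bond, C5-C9 rises to a double bond, and C9-C3 drops to a single bond. C5 is then a terminal methylene. C1 keeps its hydrogen and its ketone substituent, but its stereocentre is gone, and the ketone carbonyl stands directly on the diene. No hydrogen moves anywhere in the step. In the transition state, the ketone carbonyl is s-cis to the forming C3-C1 double bond.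

How far along its path does the saddle point of this step lie, and where does that stand among its like?

At B3LYP-D3(BJ)/def2-SVP in the gas phase: electronic energies, counted from the minimum at the reactant end of the path; a bond's progress is the share made of its change in Wiberg bond order between the path's two ends. 39.3 kcal/mol up to the saddle point, -8.0 kcal/mol from end to end of the path. The saddle point in numbers: C5-C6 1.75 Å (bond order 0.64) and C1-O4 2.13 Å (bond order 0.31). 51%: so far, on the mean, the two breaking bonds have come at the saddle point; over 409 steps of the class, computed alike, the median is 53%, and the middle eight tenths run from 50% to 56%: this step lies at the lower edge of that span, within a point of its end. These steps split at their median reaction energy, -0.4 kcal/mol: the half with the lower reaction energies has its saddle points at a median of 53%, the other half at 54%: within a point of each other: in this class the two halves do not part; this step is of the half with the lower reaction energies. Beside two other classes computed alike, from the most downhill on, each with its median reaction energy and the median of how far the bonds have come at its saddle points: a Curtius rearrangement, 165 steps: -47.7 kcal/mol, 35%; a rearrangement of an isocyanide to a nitrile, 195 steps: -19.3 kcal/mol, 61%; this step's class, 409 steps: -0.4 kcal/mol, 53%. In 0 of every 100 steps of this step's class the bond that stands in C5-C6's place is further along at the saddle point than the one in C1-O4's, in 100 the other way round; in 0 the two are level or no call can be made; in this step C1-O4 is the further along. Eight of ten or more of the steps of this step's class keep within 3 points of its median; allow for as much on a next step of the class. This step's barrier is better taken from ωB97M-V/def2-TZVP, which on the same geometries gives 46.4 kcal/mol. At ωB97M-V/def2-TZVP the median reaction energy for the Curtius rearrangement would be about -56 kcal/mol in place of -47.7 kcal/mol.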